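I start with the drawing. `c1c(F)c[c:3]([cH:7]c1)[NH:6][C:2]([C@H:4](N1C(=O)CCC1=O)CC)=[O:1]`

I begin at the ethyl tail. It ends on C4, a stereocentre with one hydrogen. C4 also carries a cyclic imide ring, bonded through the imide nitrogen. From C4 I step to C2, the carbonyl carbon that holds O1. Then I reach C2-N6, the moving part. N6 holds H6 and C3. C3 belongs to an aromatic ring, with C7 as its neighbour in that ring, and a fluorine sits meta to N6. Energies and structures rest on OrbMol v2, which is a neural network potential. I have two groups on N6 to follow against one oxygen on C2. No bond forms or breaks: this is a turn about the carbon-nitrogen bond in an N-aryl amide.

The drawing leaves questions open. Which group faces O1 at each end? Where do H6 and C3 go on the way? Does C2-N6 stretch? Does N6 leave its plane? Do the other bonds at C2 respond? What else turns? How much energy does the step cost?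

First the sides. In the first minimum C3 stands on the side of O1, and in the second minimum H6 does. The torsion angle O1-C2-N6-C3 runs from about 0° through -59° in the transition structure to about -165°. At the saddle point the dihedral angle O1-C2-N6-H6 comes to 72°; it is about 180° in the first minimum and about 5° in the second minimum. At the transition state C3 and H6 straddle the carbonyl plane and lean toward O1.

Now the axis. C2-N6 is 1.36 Å in the first minimum, 1.44 Å in the transition structure and 1.37 Å in the second minimum. Now the nitrogen. The sum of the three bond angles at N6 is 360° in the first minimum, about 340° in the transition state and 360° in the second minimum. I move on to the carbonyl carbon. C2-O1 moves from 1.21 Å through 1.20 Å at the saddle point to 1.21 Å. C2-C4 is 1.52 Å in the transition structure, against 1.54 Å in the first minimum and 1.53 Å in the second minimum.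

I look outward along the chain. A turn about C4-C2 comes with the motion, and a turn about N6-C3 comes with the motion. At the transition state the twist about N6-C3 (zero when flat) comes to about 35°; it is about 15° in the first minimum and about 55° in the second minimum.

I keep one note on the numbers. The potential was fitted to ωB97M-V/def2-TZVPD. Now I turn to the energies. Gas-phase electronic energy is meant, measured from the first minimum. I read a barrier of 14.2 kcal/mol. The barrier belongs to one initial conformer. The step ends 1.7 kcal/mol above its start. I write down 12.5 kcal/mol for the reverse step. Just one of the two paths over the top was followed.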